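Let us read the groups off the drawing of the step, `CC(=O)[N-:8]/[N+:4](C)=[N:5]/C.C1CC1[C:9]#[CH:7]>>CC(=O)[N:8]1[N:4](C)[N:5](C)[CH:7]=[C:9]1C1CC1`. N8 carries the acetyl group and the formal negative charge, N4 carries a methyl group and the formal positive charge, and N5 carries a methyl group. On the other partner, C9 carries the cyclopropyl ring and C7 carries the terminal hydrogen. Two bonds form, N5-C7 and N8-C9. In the product, N8, N4, N5, C7 and C9 make up a five-membered ring.

As drawn, from left to right, this step is a 1,3-dipolar cycloaddition of an azimine to an alkyne.

Now we put our questions on the board. How high is the climb to the saddle point? In which kind of energy do we quote it, and from which starting point do we count it?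

We begin with the convention for everything that comes: the level is ωB97M-V/def2-TZVP//B3LYP-D3(BJ)/def2-SVP in the gas phase and the energies are given in electronic energy, unless something else is named; a barrier is counted from the separated molecules. The calculation finds a barrier in electronic energy above the separated molecules at ωB97M-V/def2-TZVP//B3LYP-D3(BJ)/def2-SVP in the gas phase that comes to 11.6 kcal/mol. We take that bare electronic number as our base and walk along the kinds of energy from there.

Zero-point energy is the next stop, and here the step has a barrier in electronic energy with zero-point energy above the separated molecules at ωB97M-V/def2-TZVP//B3LYP-D3(BJ)/def2-SVP in the gas phase that comes to 12.7 kcal/mol. Enthalpy comes next, with a barrier in enthalpy above the separated molecules at ωB97M-V/def2-TZVP//B3LYP-D3(BJ)/def2-SVP in the gas phase that comes to 12.1 kcal/mol. Then we reach free energy, where the step shows a barrier in free energy (harmonic, 1 atm) above the separated molecules at ωB97M-V/def2-TZVP//B3LYP-D3(BJ)/def2-SVP in the gas phase that comes to 26.0 kcal/mol. The low modes get their own treatment as well, and there we write down a barrier in free energy (low modes after Grimme, 1 atm) above the separated molecules at ωB97M-V/def2-TZVP//B3LYP-D3(BJ)/def2-SVP in the gas phase that comes to 26.2 kcal/mol.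

One more choice remains on the board. For a dissolved species, the standard state of a free energy is the fixed concentration at which each molecule is counted. With that reference the step shows a barrier in free energy (harmonic, 1 M) above the separated molecules at ωB97M-V/def2-TZVP//B3LYP-D3(BJ)/def2-SVP in the gas phase that comes to 24.1 kcal/mol. The treatment of the low modes on the same reference brings us to a barrier in free energy (low modes after Grimme, 1 M) above the separated molecules at ωB97M-V/def2-TZVP//B3LYP-D3(BJ)/def2-SVP in the gas phase that comes to 24.3 kcal/mol.

So far every count has started from the separated molecules. The two partners also form a complex, and we now take that minimum at the reactant end of the path as our starting point. The step then shows a barrier in electronic energy above the complex of the two partners at ωB97M-V/def2-TZVP//B3LYP-D3(BJ)/def2-SVP in the gas phase that comes to 19.6 kcal/mol. Beside it we write a barrier in free energy (harmonic, 1 atm) above the complex of the two partners at ωB97M-V/def2-TZVP//B3LYP-D3(BJ)/def2-SVP in the gas phase that comes to 21.5 kcal/mol.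

How far apart do the two zeros lie? Counted from the complex of the two partners the barrier in electronic energy at B3LYP-D3(BJ)/def2-SVP in the gas phase is 11.1 kcal/mol higher than counted from the separated molecules. Keep basis-set superposition in mind: with a double-zeta basis, partners that sit close use each other's basis functions, so the complex and the saddle point both come out a few kcal/mol too low relative to the separated molecules.

That leaves the far end of the path, the five-membered ring itself. The step has a reaction energy of -48.8 kcal/mol in electronic energy between the minima at the two ends of the path at B3LYP-D3(BJ)/def2-SVP in the gas phase. The path shows a reaction energy of -50.0 kcal/mol in electronic energy between the minima at the two ends of the path at ωB97M-V/def2-TZVP//B3LYP-D3(BJ)/def2-SVP in the gas phase.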